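Which bonds have to be made and broken between the labelled atoms of `C[C-:2]=[N+:5]=[C:9](O)[CH2:8][CH3:3]>>C[C:2](=[N:5][C:9](O)=[CH2:8])[CH3:3]`?

This step is classed by the bonds that change in it: a carbon-carbon bond forms, a carbon-carbon bond breaks, a carbon-carbon single bond becomes a double bond and a carbon-nitrogen double bond becomes a single bond; the other members are steps that start from one molecule, taken from a public data set and computed anew, that share this pattern. The class takes in which changing bonds share an atom and leaves out all else in a structure; in size the members go up to 9 non-hydrogen atoms.

What is the reactant? It is an open chain in which N5 stands between C2 and C9, with a double bond to each of them. C2 has a formal negative charge and N5 a formal positive charge. Besides N5, C2 carries one methyl group. C9 carries a hydroxyl group and an ethyl group, whose methylene carbon is C8 and whose methyl carbon is C3.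

What happens to that methyl group? C3-C8 breaks and C3-C2 forms, so the methyl group C3 passes from C8 to C2, across N5 and C9. In the same step, C9-C8 rises to a double bond and C9-N5 drops to a single bond.

What is new in the product, `[CH2:8]=[C:9](O)[N:5]=[C:2](C)[CH3:3]`? C2 now bears two methyl groups, and C8 is a methylene end, joined to C9 by the new double bond. The molecule has no formal charges.

Counted from the minimum at the reactant end of the path: electronic energies, gas phase, geometries from B3LYP-D3(BJ)/def2-SVP throughout.

Between B3LYP-D3(BJ)/def2-SVP and ωB97M-V/def2-TZVP this step's barrier moves by +1.7 kcal/mol: from 58.7 kcal/mol to 60.4 kcal/mol. In its class, 38 steps computed alike, the same change comes to +0.7 kcal/mol in the median and to between -3.6 kcal/mol and +3.0 kcal/mol in eight of ten: this step lies inside that span. The class moves by +0.7 kcal/mol in the median, by less than its allowance; on a single step the median may help or not; what carries over to a next step computed alike is the barrier at B3LYP-D3(BJ)/def2-SVP plus the class's median, with an allowance of 4.3 kcal/mol, as an estimate of the barrier at ωB97M-V/def2-TZVP: it held in eight of ten or more of these steps. If nothing is added, this step's barrier at B3LYP-D3(BJ)/def2-SVP is 1.7 kcal/mol off the one at ωB97M-V/def2-TZVP; the sum with the median, 59.4 kcal/mol, is 1.0 kcal/mol off, within the allowance. The 38 steps counted include this step.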